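`CC[N+:3](=[CH2:5])[O-:7].COC(=O)C[C:1]#[CH:4]>>CC[N:3]1[CH2:5][C:1](CC(=O)OC)=[CH:4][O:7]1`

`c1ccc([N+:3](=[CH2:5])[O-:7])cc1.COC(=O)C[C:1]#[CH:4]>>COC(=O)C[C:1]1=[CH:4][O:7][N:3](c2ccccc2)[CH2:5]1`

The pair shown is made of two reactions of a single class: each time, from left to right as drawn, a 1,3-dipolar cycloaddition of a nitrone to an alkyne.

The ethyl member and the phenyl member have the same alkyne on the left-hand side, `COC(=O)C[C:1]#[CH:4]`: C1 and C4 share a terminal triple bond, C4 bears hydrogen, and C1 bears a methylene group carrying the methyl ester. Beside it stands a nitrone, `CC[N+:3](=[CH2:5])[O-:7]` in the ethyl member and `c1ccc([N+:3](=[CH2:5])[O-:7])cc1` in the phenyl member; N3 has a formal positive charge, a double bond to the methylene carbon C5 and a single bond to O7, which has a formal negative charge. The right-hand side of each reaction is a single molecule, `CC[N:3]1[CH2:5][C:1](CC(=O)OC)=[CH:4][O:7]1` in the ethyl member and `COC(=O)C[C:1]1=[CH:4][O:7][N:3](c2ccccc2)[CH2:5]1` in the phenyl member, with a five-membered ring of N3, C5, C1, C4 and O7. Two bonds are new on the right-hand side: C5-C1 and O7-C4 form. C5-N3 drops to a single bond, and C1-C4 drops from a triple to a double bond. The formal charges on N3 and O7 are gone. The one group that is changed is the substituent on N3, ethyl in the ethyl member and phenyl in the phenyl member. On the left-hand side it sits on N3, the nitrone nitrogen bonded to C5 and O7; on the right-hand side it sits on the same atom, now the ring nitrogen between C5 and O7.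

Lower means further towards the negative; at 1.0 kcal/mol or less apart, two reaction energies are too close to call; the reaction energies compared are electronic ones, for the gas phase; for both members the reaction energy is taken between the separate, relaxed molecules of the two sides, right-hand side less left-hand side; at neither level is a structure relaxed again: reactants and products stand as optimised at B3LYP-D3(BJ)/def2-SVP. Taken at B3LYP-D3(BJ)/def2-SVP, the reaction energy is -52.0 kcal/mol in the ethyl member's case and -56.3 kcal/mol in the phenyl member's: the phenyl member is lower in reaction energy by 4.3 kcal/mol. At ωB97M-V/def2-TZVP the reaction energy of the ethyl member is -52.0 kcal/mol and that of the phenyl member -54.2 kcal/mol; the two differ by 2.2 kcal/mol, with the phenyl member the lower. Run the phenyl member's reaction forwards and the ethyl member's backwards, on paper: the energy of that exchange is the phenyl member's reaction energy less the ethyl member's. Putting ωB97M-V/def2-TZVP in place of B3LYP-D3(BJ)/def2-SVP shifts the ethyl member's reaction energy by 0.0 kcal/mol and the phenyl member's by +2.1 kcal/mol; the difference reads -4.3 kcal/mol at B3LYP-D3(BJ)/def2-SVP and -2.2 kcal/mol at ωB97M-V/def2-TZVP and so changes by 2.1 kcal/mol. In this class, where 474 pairs of 451 reactions are counted, the median shift of a reaction energy is 1.0 kcal/mol in size, the median change of a difference 0.7 kcal/mol; eight in ten differences change by 1.9 kcal/mol or less; ranking is possible at B3LYP-D3(BJ)/def2-SVP for 310 pairs: at ωB97M-V/def2-TZVP the ranking comes out the same in 280, opposite in 1, too close to call in 29; this pair is one of the pairs counted for the class. Given a further pair from this class, carry the difference at B3LYP-D3(BJ)/def2-SVP over unchanged; eight times out of ten the difference at ωB97M-V/def2-TZVP lies within 1.9 kcal/mol of that; in 280 of the 310 ranked pairs the lower member stays the same; one reaction energy alone shifts by 1.0 kcal/mol in the median, more than the 0.7 kcal/mol of a difference but short of double; the 1.9 kcal/mol reflects how the differences scatter, not how accurate either level is. This pair: a change of 2.1 kcal/mol in the difference, outside the 1.9 kcal/mol that covers eight pairs in ten; at B3LYP-D3(BJ)/def2-SVP as at ωB97M-V/def2-TZVP, the lower reaction energy belongs to the phenyl member.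

How often such an estimate holds was counted on some computed cases of the class; for further cases it may hold less often.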